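`c1cc(C/[C:2](=[O+:7]/[O-:1])[CH2:8]c2ccoc2)co1>>c1cc(C/[C:2]([O:7][OH:1])=[CH:8]/c2ccoc2)co1`

`CCC/[C:2]([CH2:8]CC)=[O+:7]/[O-:1]>>CCC/[C:2](=[CH:8]/CC)[O:7][OH:1]`

As drawn, from left to right, either reaction is a 1,4-shift of a hydrogen from the syn alkyl group of a carbonyl oxide to its end oxygen.

The 3-furyl member and the ethyl member share one reacting core: a carbonyl oxide in which C2 has a double bond to O7, O7 bears the formal positive charge and is bonded to O1, and O1 bears the formal negative charge. C2 also bears two carbon arms, and one of them starts at the methylene carbon C8, which bears H8. In both reactions the bond H8-O1 forms and the bond H8-C8 breaks. C8-C2 rises to a double bond, and C2-O7 drops to a single bond. O1 stays attached to O7. One of the two groups that are changed stands on C8: a 3-furyl group in the 3-furyl member, an ethyl group in the ethyl member. That carbon is itself a reacting atom, the atom whose bond to H8 breaks. The 3-furyl group is a furan ring of five atoms, one of them oxygen, attached through a ring carbon that is not next to that oxygen. The second arm on C2 is a methylene carbon bearing the same group as C8, and none of its bonds forms or breaks. Each product is a hydroperoxide on a carbon-carbon double bond: C2 is bonded to O7, O1 bears the former H8, C8 keeps its group and one hydrogen, and the formal charges are gone.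

No structure is optimised anew for either level: the geometries are those of B3LYP-D3(BJ)/def2-SVP; both members' barriers are counted from the reactant at its lowest located minimum; at 1.0 kcal/mol or less a gap counts as too close to call; the kind of energy and the medium stay the same throughout: electronic energy, in the gas phase.

At B3LYP-D3(BJ)/def2-SVP the barrier is 19.6 kcal/mol for the 3-furyl member and 18.4 kcal/mol for the ethyl member; the gap is 1.2 kcal/mol, and the lower barrier is the ethyl member's.

At ωB97M-V/def2-TZVP the calculation gives 19.8 kcal/mol for the 3-furyl member and 18.6 kcal/mol for the ethyl member: the ethyl member has the lower barrier, by 1.2 kcal/mol.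

The 3-furyl member's barrier moves by +0.2 kcal/mol from B3LYP-D3(BJ)/def2-SVP to ωB97M-V/def2-TZVP, the ethyl member's by +0.2 kcal/mol; the gap, the ethyl member's barrier less the 3-furyl member's, stays at -1.2 kcal/mol: unchanged to the tenth.

With 82 pairs of 38 reactions of this class counted, by size, the median move is 0.4 kcal/mol for a barrier and 0.7 kcal/mol for a gap, and eight gaps of ten move by 1.2 kcal/mol or less; the order that is called at B3LYP-D3(BJ)/def2-SVP, in 54 pairs, stands at ωB97M-V/def2-TZVP in 50, is turned round in none and is too close to call in 4; this pair is one of those counted.

If a further pair of this class is in question, the estimate of the gap at ωB97M-V/def2-TZVP is the gap at B3LYP-D3(BJ)/def2-SVP, to within 1.2 kcal/mol in eight cases of ten; a single barrier moves no further here than a gap: 0.4 kcal/mol in the median against 0.7 kcal/mol; these numbers are on the change of level alone, not on how true either level is.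

This pair's own move of the gap, 0.0 kcal/mol, lies within the 1.2 kcal/mol that covers eight cases of ten; and the order stands: the lower barrier is the ethyl member's at B3LYP-D3(BJ)/def2-SVP and at ωB97M-V/def2-TZVP.

How often such an estimate holds was counted on some computed cases of the class; for further cases it may hold less often.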